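In `O=[C:2]1[CH2:1][C:6](c2ccco2)=[CH:8][CH2:7][O:5]1>>O=[C:2]=[O:5].c1coc([C:6](=[CH2:1])[CH:8]=[CH2:7])c1`, the bonds that have to break are C1-C2 and C7-O5. The step drawn here, read from left to right, is a retro-hetero-Diels-Alder loss of carbon dioxide from a 3,6-dihydro-2-pyranone to a diene. No bond has to be made between atoms that start apart: every bond of the products joins atoms already bonded in the reactant.

The reactant `O=[C:2]1[CH2:1][C:6](c2ccco2)=[CH:8][CH2:7][O:5]1` is a cyclic ester, and its six-membered ring runs C2, C1, C6, C8, C7, O5 and back to C2. C2 is the carbonyl carbon. It carries an exocyclic oxygen, which bears no label, and it is singly bonded to the ring oxygen O5 and to the methylene carbon C1. C1 links C2 to C6. C6 and C8 share the one double bond of the ring. C6 also bears a furan ring, attached through the furan carbon next to the furan oxygen, and C8 bears one hydrogen. C7 is another methylene carbon, standing between C8 and O5. The furan ring is the only substituent at the reacting atoms, and none of its bonds is among those that change.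

Each bond that breaks joins a methylene carbon to the ester group: C1-C2 at the carbonyl carbon, C7-O5 at the ring oxygen. Along the bonds that stay, C1-C6 rises to a double bond, C8-C7 rises to a double bond, and O5-C2 rises to a double bond, while C6-C8 drops to a single bond. The six-membered ring is gone in the products. C2 now bears two double bonds to oxygen in carbon dioxide `O=C=O`, and the open-chain diene `[CH2:7]=[CH:8][C:6](=[CH2:1])c1ccco1` has C1 and C7 as its two methylene ends, with the furan ring on C6.

In this class one molecule passes through the saddle point; level, geometries and harmonic frequencies: B3LYP-D3(BJ)/def2-SVP; an ideal gas, 298.15 K, 1 atm; barriers count from the reactant at its lowest located minimum. A Gibbs free energy of activation adds to the electronic barrier the changes in zero-point energy, thermal enthalpy and, times minus the temperature, entropy. This reaction's barrier: 37.2 kcal/mol in electronic energy, 36.2 kcal/mol in free energy; the correction is -1.0 kcal/mol. Four in five of 491 counted reactions of the class show a correction from -2.9 kcal/mol to -1.4 kcal/mol, median -2.2 kcal/mol; here it lies over that range. A margin of 0.8 kcal/mol around the electronic barrier less 2.2 kcal/mol took in at least four in five of these reactions: keep it for a further reaction. Here: 35.0 kcal/mol with the median correction, 36.2 kcal/mol by the calculation: 1.2 kcal/mol apart, outside the margin.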